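I start with what hangs on the reacting atoms in the reaction as drawn: `c1ccc([C:6]#[N+:3][CH2-:9])cc1.COC[C:4]#[N:1]>>COC[C:4]1=[N:1][CH2:9][N:3]=[C:6]1c1ccccc1`. On the left, C6 carries a phenyl ring and is triple-bonded to the positively charged N3, and N3 carries the negatively charged methylene carbon C9. In the partner, C4 carries a methoxymethyl group, with its oxygen one carbon away from C4, and it is triple-bonded to N1, which has no substituent at all. As drawn, from left to right, this step is a 1,3-dipolar cycloaddition of a nitrile ylide to a nitrile. The drawing tells me which bonds have to be made. C6-C4 forms between the two carbons that carry the substituents, and C9-N1 forms at the other end, so two new bonds close a five-membered ring of C4, N1, C9, N3 and C6. C4-N1 is drawn as a triple bond on the left and as a double bond in the product, and so is C6-N3. C9 keeps its two hydrogens and ends up between N1 and N3, and the product carries no formal charge.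

As someone who makes molecules, I have three questions. How high is the barrier to making these two bonds? How much energy comes out on the way to the ring? And how far do those numbers differ from one level to the next?

The saddle point and the minima on both sides were optimised at B3LYP-D3(BJ)/def2-SVP, and each other level here is a single point on those structures. The level is B3LYP-D3(BJ)/def2-SVP in the gas phase and the energies are given in electronic energy, unless something else is named; a barrier is counted from the separated molecules. The calculation gives this step a barrier of 2.1 kcal/mol in electronic energy above the separated molecules at B3LYP-D3(BJ)/def2-SVP in the gas phase. For the reaction as a whole, it has a reaction energy of -64.4 kcal/mol in electronic energy between the separate, relaxed molecules of the two sides at B3LYP-D3(BJ)/def2-SVP in the gas phase.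

Now for the single points, beginning with M06-2X/6-311+G(d,p). This single point puts the step at a barrier of 5.0 kcal/mol in electronic energy above the separated molecules at M06-2X/6-311+G(d,p)//B3LYP-D3(BJ)/def2-SVP in the gas phase. Across the reaction, it returns a reaction energy of -63.9 kcal/mol in electronic energy between the separate, relaxed molecules of the two sides at M06-2X/6-311+G(d,p)//B3LYP-D3(BJ)/def2-SVP in the gas phase. In electronic energy in the gas phase, the change from B3LYP-D3(BJ)/def2-SVP to M06-2X/6-311+G(d,p)//B3LYP-D3(BJ)/def2-SVP raises the barrier, counted from the separated molecules, by 2.9 kcal/mol.

The remaining level is ωB97X-D/def2-TZVP. Here the step comes out with a barrier of 6.4 kcal/mol in electronic energy above the separated molecules at ωB97X-D/def2-TZVP//B3LYP-D3(BJ)/def2-SVP in the gas phase. For the path from the two molecules to the ring, this single point has a reaction energy of -65.3 kcal/mol in electronic energy between the separate, relaxed molecules of the two sides at ωB97X-D/def2-TZVP//B3LYP-D3(BJ)/def2-SVP in the gas phase. In electronic energy in the gas phase, the change from B3LYP-D3(BJ)/def2-SVP to ωB97X-D/def2-TZVP//B3LYP-D3(BJ)/def2-SVP raises the barrier, counted from the separated molecules, by 4.3 kcal/mol.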